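Start with the groups around the reacting atoms in `N#C[C:5]1=[C:1](C#N)[C@@H:6]2[CH2:3][CH2:9][C@H:10]1[CH:8]=[C:2]2c1c(F)c(F)c(F)c(F)c1F>>N#C[c:5]1[c:1](C#N)[cH:6][c:2](-c2c(F)c(F)c(F)c(F)c2F)[cH:8][cH:10]1.[CH2:3]=[CH2:9]`. C5 and C1 make up one drawn double bond, and each of them carries a cyano group. C8 and C2 make up the other drawn double bond: C8 has a single hydrogen, and C2 carries the pentafluorophenyl ring. C6 and C10 are the bridgeheads, each with one hydrogen. C6 is bonded to C1 and C2, so a cyano-bearing carbon and the aryl-bearing carbon flank it. C10 is bonded to C5 and C8. C3 and C9 are plain methylene carbons with only hydrogens on them.

Step back and the skeleton is simple: two bridgehead carbons joined by three bridges of two carbons each. Two of those bridges are alkenes, and the third is the saturated one made of C3 and C9.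

Now the bonds that the drawing demands. C6-C3 breaks and C10-C9 breaks, so the saturated bridge leaves as ethylene, and C3-C9 rises to a double bond. The carbons that remain, C1, C2, C5, C6, C8 and C10, already form a ring, and that ring comes out with alternating double bonds in the product. Its two cyano groups sit on neighbouring carbons, and the pentafluorophenyl ring on C2 stands across the ring from C5. C6 and C10 end as ordinary ring carbons, each still with its one hydrogen. The cyano groups and the aryl ring stay on the carbons that held them. As a bench chemist I call this a retro-Diels-Alder step: one neutral molecule goes in, and two neutral molecules come out.

How high is the barrier for shedding ethylene from this skeleton?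

No structure was relaxed in a solvent: each number there rests on single points at the gas-phase geometries and is set against the gas phase; energies are electronic, at B3LYP-D3(BJ)/def2-SVP, the barrier counted from the minimum at the reactant end of the path; 0.5 kcal/mol or less counts as about the same. For the loss of ethylene the calculation finds a barrier of 31.1 kcal/mol in the gas phase. In acetonitrile the conductor-like model lowers the barrier by 0.9 kcal/mol and SMD lowers it by 0.2 kcal/mol: the second counts as about the same as in the gas phase. In toluene the conductor-like model lowers the barrier by 0.4 kcal/mol and SMD raises it by 0.4 kcal/mol: both count as about the same as in the gas phase. Between the two solvents in the conductor-like model the barrier differs by 0.5 kcal/mol, which counts as about the same. The charges are IAO charges. The labelled atoms are C1, C2, C5, C6, C8 and C10 of the ring that stays behind in the product, and the methylene carbons C3 and C9; C6-C3 and C10-C9 break, C3-C9 rises to a double bond, C6-C1, C6-C2, C5-C10 and C10-C8 gain double-bond character, and C1-C5 and C8-C2 give up double-bond character. At the transition state the labelled atoms bear about as much charge, signs aside, as at the reactant end of the path. In every 100 steps computed alike whose labelled atoms bear about as much charge, signs aside, at the transition state, acetonitrile in the conductor-like model lowers the barrier in 46, raises it in 18 and leaves it about the same in 36: this step belongs to the 46 with the lower barrier; in SMD acetonitrile leaves this step's barrier about the same.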